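What could the forecaster see? It saw the two structures, the bonds that change, the level and the medium. It saw no number from the calculation: no energy and no length. I begin where it began, with the drawing.

Here is the step as drawn: `C/[N+:6]([CH2-:3])=[CH:7]\c1ccccc1.Cl[C:1]#[CH:2]>>C[N:6]1[CH2:3][C:1](Cl)=[CH:2][C@@H:7]1c1ccccc1`. The step drawn here, read from left to right, is a 1,3-dipolar cycloaddition of an azomethine ylide to an alkyne. Partner A is `[CH2-:3]/[N+:6](C)=[CH:7]/c1ccccc1`, which bears C3, N6 and C7, and partner B is `[CH:2]#[C:1]Cl`, which bears C1 and C2.

I read the atoms one at a time. N6 carries a methyl group. It stands between C3, a methylene end, and C7, which bears the phenyl ring. C1 bears the chlorine. C2 bears a hydrogen. Two bonds form: C7-C2 and C3-C1. The drawn product has a five-membered ring made of N6, C3, C1, C2 and C7. C1 and C2 share the ring double bond there, and C7-N6 has dropped from a double to a single bond. That fixes the connectivity. Now I walk through the forecast.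

The forecaster reasoned that no bond breaks in this step, so the step should be strongly exothermic. The forecaster concluded that the transition state should be early. It expected long forming bonds there. It thought partner A a high-lying dipole. It thought the gap to partner B should be small. It argued that the chlorine on C1 should lower the empty orbital of partner B somewhat and ease the attack. It judged partner B still a weak acceptor, and it expected a barrier above those of strongly electron-poor partners. It guessed one figure for that barrier, counted from the separated molecules.

The lengths came next. It reasoned that C3 is the more localized and less hindered end, so C3-C1 should be the shorter forming bond. It thought that the benzylic C7 would carry its charge into the phenyl ring, and that C7-C2 would be the longer one. It guessed a length for each, and it expected both to stay long beside the final single bonds.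

Now I turn to the calculation. First the terms for every energy: unless something else is named, an energy here is an electronic energy at ωB97M-V/def2-TZVP on geometries from B3LYP-D3(BJ)/def2-SVP in the gas phase and a barrier is counted from the separated molecules. How much does the whole step release? The calculation gives a -96.7 kcal/mol reaction energy at ωB97M-V/def2-TZVP//B3LYP-D3(BJ)/def2-SVP in the gas phase, in electronic energy, between the separate, relaxed molecules of the two sides.

Now the climb. Counted from the complex of the two partners, the path has a barrier of 3.5 kcal/mol at ωB97M-V/def2-TZVP//B3LYP-D3(BJ)/def2-SVP in the gas phase, in electronic energy, above the complex of the two partners. Counted from the separated molecules, it has a barrier of -1.4 kcal/mol at ωB97M-V/def2-TZVP//B3LYP-D3(BJ)/def2-SVP in the gas phase, in electronic energy, above the separated molecules. The blind forecast of 9.0 kcal/mol for the barrier in electronic energy above the separated molecules at ωB97M-V/def2-TZVP//B3LYP-D3(BJ)/def2-SVP in the gas phase proved 10.4 kcal/mol too high. The separated molecules first bind to a complex that lies 4.9 kcal/mol below them; the saddle point lies above that complex and below the separated molecules: hence the minus sign.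

What does the distortion of each partner cost? The electronic distortion energy of partner B at B3LYP-D3(BJ)/def2-SVP in the gas phase, 6.0 kcal/mol, is larger than that of partner A, 3.0 kcal/mol. Against that cost I set an electronic interaction energy of -11.9 kcal/mol between the two distorted partners at the transition state at B3LYP-D3(BJ)/def2-SVP in the gas phase.

I look at the frontier orbitals next. The calculation places the HOMO of partner A at -4.3 eV at B3LYP-D3(BJ)/def2-SVP and the LUMO of partner A at -1.1 eV at B3LYP-D3(BJ)/def2-SVP. For the other partner it places the HOMO of partner B at -7.5 eV at B3LYP-D3(BJ)/def2-SVP and the LUMO of partner B at 0.9 eV at B3LYP-D3(BJ)/def2-SVP. The gap from the HOMO of partner B to the LUMO of partner A at B3LYP-D3(BJ)/def2-SVP, 6.4 eV, is larger than the gap from the HOMO of partner A to the LUMO of partner B at B3LYP-D3(BJ)/def2-SVP, 5.2 eV.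

On to the saddle point itself. The optimised structure has a single imaginary frequency of 275i cm-1. The path runs in one stage. How do the two new bonds share that motion? C7-C2 makes up 26% of the stretching of the two forming bonds in the imaginary mode, and C3-C1 makes up 74% of the stretching of the two forming bonds in the imaginary mode.

I take the distances one bond at a time. The computed structure has C7-C2 at 2.61 Å at the transition state. The forecast of 2.45 Å for C7-C2 proved 0.16 Å too short. The second forming bond comes out with C3-C1 at 2.50 Å. On that distance, the forecast of 2.25 Å for C3-C1 proved 0.25 Å too short.

Next I want bond orders, and by bond order is meant the Wiberg bond order in the IAO basis, by charge the IAO charge, at B3LYP-D3(BJ)/def2-SVP. The forming bonds show a C7-C2 bond order of 0.15 at the transition state and a C3-C1 bond order of 0.18. The bonds already present stand at a C7-N6 bond order of 1.30, a C2-C1 bond order of 2.64 and a C3-N6 bond order of 1.36. C7-C2 stands at 14% of its change in bond order, and C3-C1 stands at 17% of its change in bond order. The pair reaches a synchronicity of 0.90 at the transition state. At the transition state, C3-C1 and C7-C2 are about equally far along. On average the two forming bonds stand at 15% of their change in bond order at the transition state. As for the look of the transition state, the blind forecast that the transition state would be early holds: the transition state is early.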